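Look at the step as drawn, `CC/[CH:1]=[N+:3](/C)[O-:8].FC(F)(F)C(F)(F)[CH:5]=[CH2:9]>>CC[C@H:1]1[N:3](C)[O:8][C@H:5](C(F)(F)C(F)(F)F)[CH2:9]1`, and start with the groups next to the reacting atoms. C1 carries an ethyl group. N3 carries a methyl group and O8, and O8 bears the formal negative charge. On the other partner, C5 carries the pentafluoroethyl group and C9 is a bare methylene end.

The step drawn here, read from left to right, is a 1,3-dipolar cycloaddition of a nitrone to an alkene.

What has to change? C1-C9 forms and O8-C5 forms. C1-N3 drops to a single bond, and C9-C5 drops to a single bond. The product holds a five-membered ring.

How high should the climb be? From the structures one would expect the pentafluoroethyl group to lower the empty orbital of the alkene and make it a better partner for the filled orbital of the nitrone. That should keep the barrier from being high. The forecaster reasoned that the ethyl and methyl groups would push the other way. And the energy released? The forecaster reasoned that two pi bonds giving way to two sigma bonds would make the step strongly exothermic. It thought that the substituents would take back a part of that drive.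

Now to the calculation: energies are given in electronic energy at ωB97M-V/def2-TZVP//B3LYP-D3(BJ)/def2-SVP in the gas phase and a barrier is counted from the separated molecules, unless something else is named. For this saddle point you get a 12.5 kcal/mol barrier above the separated molecules, in electronic energy at ωB97M-V/def2-TZVP//B3LYP-D3(BJ)/def2-SVP in the gas phase. The blind forecast of 15.0 kcal/mol for the barrier in electronic energy above the separated molecules at ωB97M-V/def2-TZVP//B3LYP-D3(BJ)/def2-SVP in the gas phase came out 2.5 kcal/mol too high.

From where do you count, though? A second starting point is the complex of the two partners. That start gives an 18.0 kcal/mol barrier above the complex of the two partners, in electronic energy at ωB97M-V/def2-TZVP//B3LYP-D3(BJ)/def2-SVP in the gas phase. Now step over to the level that made the geometries. Counted from the complex of the two partners the barrier in electronic energy at B3LYP-D3(BJ)/def2-SVP in the gas phase is 8.5 kcal/mol higher than counted from the separated molecules. The depth of the complex is no sharp number here: in a double-zeta basis close partners borrow each other's basis functions, and that lowers both the complex and the transition state by a few kcal/mol against the separated molecules.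

What if you keep the geometries and change the method? On the geometries optimised at B3LYP-D3(BJ)/def2-SVP, the saddle point's and those of the minima on both sides, the barrier in electronic energy above the separated molecules in the gas phase comes to 5.0 kcal/mol at B3LYP-D3(BJ)/def2-SVP, 4.6 kcal/mol at B3LYP-D3(BJ)/6-31G(d), 13.4 kcal/mol at M06-2X/def2-TZVP and 12.5 kcal/mol at ωB97M-V/def2-TZVP. Take the shifts one at a time. With B3LYP-D3(BJ)/def2-SVP as the reference, B3LYP-D3(BJ)/6-31G(d)//B3LYP-D3(BJ)/def2-SVP moves the barrier, counted from the separated molecules, by no more than 0.4 kcal/mol, in electronic energy in the gas phase: the two values count as about the same. And the next method along? With B3LYP-D3(BJ)/def2-SVP as the reference, M06-2X/def2-TZVP//B3LYP-D3(BJ)/def2-SVP gives a barrier, counted from the separated molecules, that is 8.4 kcal/mol higher, in electronic energy in the gas phase.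

Where does the step lead? The step delivers a reaction energy that comes to -28.1 kcal/mol between the minima at the two ends of the path, in electronic energy at ωB97M-V/def2-TZVP//B3LYP-D3(BJ)/def2-SVP in the gas phase. A second count gives a reaction energy that comes to -23.4 kcal/mol between the minima at the two ends of the path, in electronic energy at B3LYP-D3(BJ)/def2-SVP in the gas phase. A third count gives a reaction energy that comes to -33.6 kcal/mol between the separate, relaxed molecules of the two sides, in electronic energy at ωB97M-V/def2-TZVP//B3LYP-D3(BJ)/def2-SVP in the gas phase. The blind forecast of -28.0 kcal/mol for the reaction energy in electronic energy between the separate, relaxed molecules of the two sides at ωB97M-V/def2-TZVP//B3LYP-D3(BJ)/def2-SVP in the gas phase came out 5.6 kcal/mol too high.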